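Read as drawn, the reactant `[H]/[N:1]=[C:3](\O)[CH:2](O)[C:7]#N` carries three reacting atoms in a row. N1 is an imine nitrogen bearing one hydrogen. C3 is the carbon doubly bonded to it and holds a hydroxyl group. C2 is a tetrahedral carbon with a hydrogen, a second hydroxyl group and the cyano group, whose carbon is C7. In the product `N#[C:7][NH:1]/[C:3](O)=[CH:2]/O` the cyano group stands on N1. The bond N1-C7 forms and the bond C2-C7 breaks. Along the backbone C2-C3 rises to a double bond, and C3-N1 drops to a single bond. The reacting atoms N1, C3, C2 and C7 form a ring of four atoms at the transition state.

What would one expect from these structures alone? The forecaster reasoned that a shift of a carbon group across three atoms would be orbitally unfavourable as a tight process. It reasoned that C2-C7 should therefore stretch before bonding to N1 develops, so that C2-C7 would change before N1-C7. The forecaster pictured the migrating cyano group as a carrier of negative charge, and it thought that the backbone would become cation-like. It reasoned that the lone pairs of the two hydroxyl groups should spread this positive charge (a mistake, since in such an allyl-like cation only the hydroxyl on C2 can do so, the other standing on the middle carbon), so that the barrier would come out below that of an unassisted alkyl shift. The forecaster thought that charge separation and the bridging geometry would still keep the step costly. With the bridging carbon balanced between the two ends, the transition state was expected to be central. The forecaster assumed a single saddle point with no intermediate, so the path should run in one stage.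

Two conventions come ahead of the numbers. On energies: unless something else is named, an energy here is an electronic energy at B3LYP-D3(BJ)/def2-SVP in the gas phase, and a barrier is counted from the minimum at the reactant end of the path. On bonding: by bond order is meant the Wiberg bond order in the IAO basis, by charge the IAO charge.

Where does the cyano carbon stand when the energy is at its top? In the calculation, at 60% of the stretch of the path in which the bonds change the electronic energy at B3LYP-D3(BJ)/def2-SVP in the gas phase is 65.7 kcal/mol above the minimum at the reactant end of the path, with N1-C7 at 1.50 Å (bond order 0.84), C2-C7 at 1.86 Å (0.54). Where on the path is the saddle point? The transition state lies at 60% of the stretch of the path in which the bonds change. As to its position, the blind forecast that the transition state would be central holds: judged by how far the bond changes have come, the transition state is central.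

The height of the climb is the next question. The path has a barrier of 65.7 kcal/mol in electronic energy above the minimum at the reactant end of the path at B3LYP-D3(BJ)/def2-SVP in the gas phase. A single-point energy on the same geometries yields a barrier of 68.3 kcal/mol in electronic energy above the minimum at the reactant end of the path at ωB97M-V/def2-TZVP//B3LYP-D3(BJ)/def2-SVP in the gas phase. The blind forecast of 36.0 kcal/mol for the barrier in electronic energy above the minimum at the reactant end of the path at B3LYP-D3(BJ)/def2-SVP in the gas phase was 29.7 kcal/mol too low.

The two bonds at C7 can also be followed by the place where each passes the midpoint of its change. The computed bond orders show that N1-C7 reaches half of its change at 46% of the stretch of the path in which the bonds change, while C2-C7 reaches half of its change at 62% of that stretch. Turning to the sequence: the blind forecast that C2-C7 would change before N1-C7 along the path has the numbers leaning against it: they put N1-C7 ahead, though not by enough on every measure for a firm call.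

What remains is the product end of the stretch, where the thing to look at is the distance of C7 from its old partner C2 and from its new partner N1. There at 98% of the stretch of the path in which the bonds change the electronic energy at B3LYP-D3(BJ)/def2-SVP in the gas phase is 43.7 kcal/mol above the minimum at the reactant end of the path, with N1-C7 at 1.36 Å (bond order 1.13), C2-C7 at 2.28 Å (0.07). On the form of the path as a whole, the blind forecast that the path would run in one stage holds: along the path the bonds change in one stage.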